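In the reaction `CO[B:9](OC)[CH2:7][C:4](COC(C)=O)=[O:3]>>CO[B:9](OC)[O:3][C:4](COC(C)=O)=[CH2:7]`, B9-O3 forms. B9-C7 breaks in the same step. The step drawn here, read from left to right, is a 1,3-shift of boron from carbon to oxygen in an alpha-boryl ketone. The reactant is a neutral open-chain molecule whose boron atom B9 has three neighbours: the oxygen atoms of two methoxy groups and the methylene carbon C7. C7 carries two hydrogens and links B9 to the carbonyl carbon C4. C4 is double-bonded to O3, and its third neighbour is a second methylene group, unlabelled, whose carbon is joined to the single-bonded oxygen of an acetate ester. O3 is bonded to C4 alone in the reactant, and no atom in the molecule carries a formal charge. The chain from B9 to O3 runs through C7 and C4, over the bonds B9-C7, C7-C4 and C4-O3, and all three of these change in the step, along with the new bond B9-O3. C7-C4, a single bond in the reactant, rises to a double bond, and C4-O3 drops to a single bond. The two methoxy groups stay on boron, the two hydrogens stay on C7, and the methylene group carrying the acetate stays on C4, so reactant and product are isomers. In the neutral open-chain product, B9 bears three oxygen atoms, O3 and those of the two methoxy groups, O3 links B9 to C4, and C7 is a terminal methylene carbon. Geometries from B3LYP-D3(BJ)/def2-SVP; on them electronic energies in the gas phase, barriers from the reactant at its lowest located minimum. This step's barrier is 33.0 kcal/mol at B3LYP-D3(BJ)/def2-SVP and 29.6 kcal/mol at ωB97M-V/def2-TZVP: it moves by -3.4 kcal/mol. Among the 41 steps of its class computed alike the median move is -1.8 kcal/mol; between -2.7 kcal/mol and -0.8 kcal/mol lie eight of ten: this step lies under the lower end of that span. For a next step of this class computed alike: add the class's median to the barrier at B3LYP-D3(BJ)/def2-SVP and allow for 1.0 kcal/mol: in eight of ten or more of these steps the sum lay that near the barrier at ωB97M-V/def2-TZVP. For this step the sum did not come within the allowance: 31.2 kcal/mol, 1.6 kcal/mol from its barrier at ωB97M-V/def2-TZVP; without the median added the miss is 3.4 kcal/mol; this step is one of the 41 steps counted.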